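In `CCCc1ccc[n:3]c1.[CH2:8]1[O:6][O:9]1>>CCCc1ccc[n+:3]([O-:6])c1.[CH2:8]=[O:9]`, one bond has to be made, N3-O6, and two have to be broken, O6-O9 and O6-C8. As drawn, from left to right, this step is an oxidation of a pyridine at nitrogen to its N-oxide by a dioxirane. The first molecule, `CCCc1ccc[n:3]c1`, is a six-membered ring of five carbons and one nitrogen, with a propyl chain on one of the carbons. N3 is the ring nitrogen: it has two ring carbons as neighbours, carries no substituent and has no formal charge. N3 and the carbon bearing the propyl chain are linked through one intervening ring carbon. The second molecule, `[CH2:8]1[O:6][O:9]1`, is a three-membered ring of one carbon and two oxygens. C8 carries two hydrogens and is bonded to O6 and O9, and O6 and O9 are bonded to each other. In the product, N3 bears O6 and a formal positive charge, and O6, bonded to N3 alone, bears a formal negative charge. O9-C8 rises to a double bond, giving formaldehyde, `C=O`. Gas phase, electronic energies, barriers from the separated molecules; the geometries come from B3LYP-D3(BJ)/def2-SVP. The barrier of this step: 9.0 kcal/mol at B3LYP-D3(BJ)/def2-SVP; 19.7 kcal/mol at ωB97M-V/def2-TZVP; the move, +10.7 kcal/mol. The class's own record, 33 steps computed alike: a median move of +11.1 kcal/mol, eight of ten from +10.6 kcal/mol to +11.9 kcal/mol: this step lies inside that span. For a next step of this class computed alike: add the class's median to the barrier at B3LYP-D3(BJ)/def2-SVP and allow for 0.8 kcal/mol: in eight of ten or more of these steps the sum lay that near the barrier at ωB97M-V/def2-TZVP. Left as it stands, this step's 9.0 kcal/mol at B3LYP-D3(BJ)/def2-SVP lies 10.7 kcal/mol from its barrier at ωB97M-V/def2-TZVP; the class's median added gives a sum of 20.1 kcal/mol, 0.4 kcal/mol away: within the allowance. This step does not belong to the 33 steps counted.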